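As drawn, a methyl group and a formyl group share one ring carbon, and an ester side chain stands on the ring carbon next to it: `CC(=O)OC[C:8]1=[CH:3][CH:6]=[CH:1][C@:5]1(C)[CH:2]=O>>CC(=O)OC[C:8]1=[C:5](C)[C@@H:1]([CH:2]=O)[CH:6]=[CH:3]1`. As drawn, from left to right, this step is a [1,5]-sigmatropic shift of an acyl group around a cyclopentadiene ring.

The reactant has a five-membered carbon ring, and C5 is its one saturated member. Beyond its two ring neighbours, C5 carries the methyl group and the formyl group, whose carbonyl carbon is C2. C5 has no hydrogen and is the one stereocentre of the reactant. On one side of it stands C1, a ring carbon with one hydrogen, joined by a double bond to C6. On the other side stands C8, which has no hydrogen and is joined by a double bond to C3. C8 carries a methylene group whose oxygen belongs to an acetate ester, and that oxygen lies two bonds from C8. C3 and C6 each bear one hydrogen and are joined by a single bond, so the two ring double bonds are conjugated.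

One bond breaks and one forms: C2-C5 breaks and C2-C1 forms. C2 keeps its hydrogen and its oxygen, and its ring partner changes from C5 to C1. In the same step, four ring bonds change order. C5-C8 rises to a double bond and C6-C3 rises to a double bond, while C1-C6 drops to a single bond and C3-C8 drops to a single bond.

New in the product are the formyl group on C1, which is now the saturated ring carbon and the stereocentre and still bears its hydrogen, and the ring double bond that links the methyl-bearing C5 to C8.

Counted from the reactant at its lowest located minimum; in this class one molecule passes through the saddle point; all at B3LYP-D3(BJ)/def2-SVP in the gas phase, the geometries and harmonic frequencies too. Added here is the change in zero-point energy, the energy that a molecule's vibrations keep even at absolute zero. A correction of -1.0 kcal/mol leads from 14.5 kcal/mol in electronic energy to 13.5 kcal/mol with zero-point energy. Four in five of 145 counted reactions of the class show a correction from -1.5 kcal/mol to -0.8 kcal/mol, median -1.0 kcal/mol. A margin of 0.5 kcal/mol around the electronic barrier less 1.0 kcal/mol took in at least four in five of these reactions: keep it for a further reaction. 14.5 kcal/mol less 1.0 kcal/mol leaves 13.5 kcal/mol; computed: 13.5 kcal/mol; the gap, 0.0 kcal/mol, lies inside the margin.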